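What does the top of the path look like for this step? I write it out: `CC[N+:1](=[CH2:4])[C-:5](C#N)[C:3](COC)=[O:6]>>CC[N:1]1[CH2:4][O:6][C:3](COC)=[C:5]1C#N`. The step drawn here, read from left to right, is a ring closure of an acyl azomethine ylide to a 4-oxazoline.

I read the left side atom by atom. N1 carries the ethyl group, a formal plus charge and a double bond to the methylene carbon C4. C5 is bonded to N1, carries the cyano group and bears a formal minus charge. C3 is bonded to C5, carries the methoxymethyl group and has a double bond to O6.

Now the right side. The product is a five-membered ring. The formal charges on N1 and C5 are gone. One bond forms: C4-O6. No bond breaks as drawn. N1-C4 drops to a single bond. C3-O6 drops to a single bond. C5-C3 rises to a double bond.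

So I have my questions. How long is the new bond at the top? How far has it come? What has happened to the drawn double bonds by then? Does the charge on C4 move as O6 comes in? Where does the saddle point lie between the two ends? How high is it?

I start with the distance. The optimised structure has a C4-O6 distance of 1.99 Å at the transition state, set against a C4-O6 distance of 1.46 Å at the product end of the path.

Next I need bond orders and charges. Charges are IAO charges and bond orders are Wiberg bond orders in the IAO basis, at B3LYP-D3(BJ)/def2-SVP. The new bond shows a C4-O6 bond order of 0.40 at the transition state. C4-O6 stands at 38% of its change in bond order. And the drawn double bonds? The same structure holds an N1-C4 bond order of 1.42, a C3-O6 bond order of 1.43 and a C5-C3 bond order of 1.38.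

Now the two atoms that meet. C4 carries -0.19 e on C4 at the reactant end of the path and -0.02 e on C4 at the transition state. O6 carries -0.46 e on O6 at the reactant end of the path and -0.43 e on O6 at the transition state.

Where does that place the saddle point? The transition state is early, and the path has a single stage.

Now the height. The level is ωB97M-V/def2-TZVP//B3LYP-D3(BJ)/def2-SVP in the gas phase, the energies are given in electronic energy and a barrier is counted from the minimum at the reactant end of the path, unless something else is named. The step has a barrier that comes to 7.8 kcal/mol above the minimum at the reactant end of the path, in electronic energy at ωB97M-V/def2-TZVP//B3LYP-D3(BJ)/def2-SVP in the gas phase. And where does it end? The ring closure comes out with a reaction energy of -7.6 kcal/mol between the minima at the two ends of the path, in electronic energy at ωB97M-V/def2-TZVP//B3LYP-D3(BJ)/def2-SVP in the gas phase.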